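Notes to self on one ring-opening rearrangement, set up as a forecast and then a check. The forecaster could see the drawn structures, the list of bonds that change and the kind of calculation asked for. It could see no length, no bond order and no energy.

The structures, read as drawn. The reactant is `[H]/N=[C:6]1\[NH:4][C:9]1(N=C)[CH2:7]N`. It holds a three-membered ring made of C6, N4 and C9. C6 carries an exocyclic imino group. C9 carries a methyleneimino group and the aminomethyl carbon C7. The product is `[H]/N=[C:6]([CH2:7]N)/[C:9](N=C)=[N:4]/[H]`, an open chain with no ring. Setting the two drawings side by side: C7-C6 forms, C7-C9 breaks, C6-N4 breaks, and C9-N4 rises to a double bond. The aminomethyl group sits on C9 in the reactant and on C6 in the product.

Now the forecast, in brief. The forecaster reasoned that a saturated carbon would have to bridge two centres while a sigma bond breaks. It expected this bridging to be costly even with help from opening the small ring, and it guessed the barrier on that basis. The forecaster thought the lone pair on N4 would build the new double bond to C9 as C7 leaves. It reasoned that the methyleneimino group should steady the positive character developing on C9, and that the amino group on C7 should help the migrating carbon by donation. On the look of the transition state, the forecaster argued that the energy released should keep the forming bond before its midpoint. It also reasoned that the breaking bond would need to be well stretched for a bridging geometry. Weighing the two, the forecaster concluded that the transition state would be central, and it guessed a length for C7-C6 and another for C7-C9.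

Bond orders (Wiberg, IAO basis) and IAO charges are ours, at B3LYP-D3(BJ)/def2-SVP on the geometries of the RGD1 data set. The saddle point and the energies are that set's own: electronic energies at B3LYP-D3/TZVP in the gas phase, each side as the set optimised it. The set assigned the saddle point to this reaction with a trained classifier, and it reports no path followed from it at a DFT level.

Geometry at the saddle point comes next in these notes. The reacting atoms form a ring of four atoms there. For the new carbon-carbon contact, the optimised structure has C7-C6 measuring 2.36 Å at the transition state. Checked against that number, the forecast of 2.10 Å for C7-C6 was 0.26 Å too short. The old carbon-carbon contact of the migrating group appears as C7-C9 measuring 2.09 Å. The forecast of 1.90 Å for C7-C9 was 0.19 Å too short. The ring bond that opens shows up as C6-N4 measuring 2.33 Å.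

Bond orders say what is left of each contact. The migrating carbon has C7-C6 with a bond order of 0.21 and C7-C9 with a bond order of 0.32. On the nitrogen side there is C6-N4 with a bond order of 0.22, next to C9-N4 with a bond order of 1.43.

How far has each bond come, as a share of its own change? For the forming bond, C7-C6 has made 21% of its change in bond order. For the two breaking bonds, C7-C9 has made 66% of its change in bond order, and C6-N4 has made 82% of its change in bond order. As one figure for the whole saddle point, the three forming and breaking bonds have made 56% of their change in bond order on average. On where that places it: the blind forecast that the transition state would be central holds: the transition state is central.

Energies go at the bottom of the page. Between the reactant and the product the data set has a reaction energy that comes to -26.3 kcal/mol. The way back faces a 79.9 kcal/mol reverse barrier above the product. In the forward direction the step has a 53.5 kcal/mol barrier above the reactant. Against this height, the blind forecast of 35.0 kcal/mol for the barrier was 18.5 kcal/mol too low.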